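`CC(=O)OC[C@:5]1(c2ccccc2)[CH2:1][C:3](=O)[O:2]1`

What becomes of the bonds C1-C3 and C5-O2 in `CC(=O)OC[C@:5]1(c2ccccc2)[CH2:1][C:3](=O)[O:2]1>>CC(=O)OC[C:5](c1ccccc1)=[CH2:1].O=[C:3]=[O:2]`?

The step drawn here, read from left to right, is a loss of carbon dioxide from a beta-lactone ([2+2] cycloreversion to an alkene).

C1-C3 and C5-O2 are the two bonds that break, and C1-C5 and O2-C3 each rise to a double bond. The two bonds that break share no atom. Every one of these four bonds lies in the same ring, so let us read that ring in the reactant, `CC(=O)OC[C@:5]1(c2ccccc2)[CH2:1][C:3](=O)[O:2]1`. It is a four-membered ring, and going round it we meet C5, C1, C3 and O2, then C5 again. C1 is a methylene carbon with two hydrogens, bonded to C3 and C5. C3 is the carbonyl carbon: it bears a doubly bonded oxygen outside the ring, and its other two bonds run to C1 and to the ring oxygen O2. C5 is the fully substituted carbon of the ring. Besides C1 and O2 it bears a phenyl group and an acetoxymethyl group, and it is a stereocentre as drawn. The acetate ester at the end of that side chain lies outside the ring, and none of its bonds is among the four.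

What is new in `[CH2:1]=[C:5](COC(C)=O)c1ccccc1` is the alkene: C1 is now a terminal methylene that still has its two hydrogens, and C5 bears the phenyl and acetoxymethyl groups and is a stereocentre no longer. The second product, `O=[C:3]=[O:2]`, has C3 doubly bonded to O2 and to the oxygen it already carried.

Barriers from the reactant at its lowest located minimum, in electronic energy, in the gas phase, on geometries optimised at B3LYP-D3(BJ)/def2-SVP. From B3LYP-D3(BJ)/def2-SVP to B3LYP-D3(BJ)/def2-TZVP this step's barrier goes from 33.9 kcal/mol to 30.2 kcal/mol: by -3.7 kcal/mol. The class's own record, 166 steps computed alike: a median move of -3.1 kcal/mol, eight of ten from -3.9 kcal/mol to -2.3 kcal/mol: this step lies inside that span. The barrier at B3LYP-D3(BJ)/def2-SVP with the class's median added came within 0.8 kcal/mol of the barrier at B3LYP-D3(BJ)/def2-TZVP in eight of ten or more of these steps: allow for as much on a next step of the class. Tried on this step: 30.8 kcal/mol expected, 30.2 kcal/mol found at B3LYP-D3(BJ)/def2-TZVP: off by 0.6 kcal/mol, inside the allowance. B3LYP-D3(BJ)/def2-TZVP puts this step's barrier too low: on the same geometries ωB97M-V/def2-TZVP gives 39.7 kcal/mol.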